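To get from one side of `Fc1ccc(-c2c[c:1]([O:4][CH2:3][CH:5]=[CH2:6])[cH:10][cH:11][cH:8]2)cc1>>Fc1ccc(C2=C[C:1](=[O:4])[C@H:10]([CH2:6][CH:5]=[CH2:3])[CH:11]=[CH:8]2)cc1` to the other, C10-C6 has to be made and O4-C3 has to be broken. One bond forms and one breaks, and six further bonds change their order in the same step.

The reactant is an aryl allyl ether. O4 joins the ring carbon C1 to the methylene carbon C3, C3 is bonded to C5, and C5 carries a double bond to the terminal methylene carbon C6. C10 is a ring carbon next to C1 and bears a hydrogen. Reading along the atoms C10, C1, O4, C3, C5 and C6 gives a chain of six, and its two ends are the atoms to be joined, which makes this a Claisen rearrangement. The allyl group leaves oxygen through C3 and arrives on carbon through C6, so the atom that was the terminal methylene of the ether is now the one attached to the ring, and C3 is the new terminal methylene.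

The six remaining changes can be read off the two drawings. C1-O4 rises to a double bond, the carbonyl group of the product. C3-C5 rises to a double bond, and C5-C6 drops to a single bond. In the ring, C10-C1 and C10-C11 each drop to a single bond, and C11-C8 rises to a double bond. C10 keeps its hydrogen in this step and takes on the allyl group, so the product is a cyclohexadienone with a stereocentre at C10.

The fluorophenyl group stands on the unlabelled ring carbon bonded to C8, across the ring from C10, and none of the atoms of its own ring is labelled. At the saddle point, six of the eight labelled atoms, C1, O4, C3, C5, C6 and C10, form a ring with the shape of a chair, and C11-C8, a bond that changes, lies outside it.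

Energies are electronic, at B3LYP-D3(BJ)/def2-SVP; the barrier is counted from the minimum at the reactant end of the path; each number in a solvent rests on single points at the gas-phase geometries and is set against the gas phase; 0.5 kcal/mol or less counts as about the same. For this rearrangement the calculation finds a barrier of 34.1 kcal/mol in the gas phase. In acetonitrile the conductor-like model lowers the barrier by 1.8 kcal/mol and SMD lowers it by 1.2 kcal/mol. In toluene the conductor-like model lowers the barrier by 1.0 kcal/mol and SMD lowers it by 0.7 kcal/mol. Acetonitrile leaves the barrier 0.8 kcal/mol below where toluene leaves it, both in the conductor-like model. Charges are IAO charges. The labelled atoms as drawn are C1, C10, C11 and C8 of the ring, O4, and C3, C5 and C6 of the allyl group, and the bonds that change at them are C10-C6, O4-C3, C1-O4, C3-C5, C10-C1, C5-C6, C10-C11 and C11-C8. The labelled atoms bear 0.21 e more charge, whatever its sign, at the transition state than at the reactant end of the path. Of every 100 steps computed alike whose labelled atoms bear over 0.10 e more charge, signs aside, at the transition state, acetonitrile in the conductor-like model lowers the barrier in 64, leaves it about the same in 20 and raises it in 16: this step is one of the 64 with the lower barrier; in SMD acetonitrile lowers this step's barrier.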